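Start with what the drawing itself shows, and trust nothing further yet: `C1COC([C:8]#[CH:4])O1.C[S:6][OH:3]>>C[S@@:6](/[CH:4]=[CH:8]/C1OCCO1)=[O:3]`. Partner A is `[CH:4]#[C:8]C1OCCO1`, which bears C4 and C8, and partner B is `C[S:6][OH:3]`, which bears H3, O3 and S6. In partner A, C8 carries a ring with two oxygen atoms and C4 carries a hydrogen, the two carbons joined by a triple bond. In partner B, S6 carries a methyl group and O3, and O3 carries H3. The step drawn here, read from left to right, is a syn addition of a sulfenic acid to an alkyne over five centres, giving the vinyl sulfoxide.

Two bonds form, C8-H3 and C4-S6, and O3-H3 breaks. What has to be known before anything else? Whether these three changes share one saddle point, or whether an intermediate stands between them. The path has a single stage. That saddle point has a single imaginary frequency of 695i cm-1. Which bonds carry that motion? C8-H3 makes up 59% of the stretching of the three forming and breaking bonds in the imaginary mode, O3-H3 makes up 39% of the stretching of the three forming and breaking bonds in the imaginary mode, and C4-S6 makes up 2% of the stretching of the three forming and breaking bonds in the imaginary mode.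

Motion is one matter, position another. How long are the three bonds at the saddle point? The optimised structure has 1.48 Å for C8-H3 and 2.32 Å for C4-S6 and 1.14 Å for O3-H3 at the transition state. For comparison, the path begins with O3-H3 at 0.98 Å at the reactant end of the path and ends with C8-H3 at 1.10 Å at the product end of the path and C4-S6 at 1.81 Å.

Lengths need a yardstick before they can be compared: the charges are IAO charges and the bond orders are of Wiberg's kind, in the IAO basis, at B3LYP-D3(BJ)/def2-SVP. Which bond has come furthest? C4-S6 has covered 49% of the way to its product bond order at the transition state, C8-H3 has covered 36% of the way to its product bond order, and O3-H3 has covered 32% of the way to its product bond order. C4-S6 is further along than O3-H3 at the transition state. And the triple bond between the two carbons? The saddle point has a bond order of 2.34 for C8-C4 at the transition state. Where does the whole structure lie between the two ends? On average the three forming and breaking bonds stand at 39% of their change in bond order, and the transition state is early.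

Which partner supplies electrons on the way there? Partner B has given up 0.21 e of charge at the transition state, and partner A has taken up 0.21 e of charge at the transition state. At the sulfur itself, the calculation has S6 with a charge of 0.31 e at the reactant end of the path and S6 with a charge of 0.65 e at the transition state.

Only now comes the height, and a sceptic asks how firmly it can be stated. Unless something else is named, an energy here is an electronic energy with zero-point energy at ωB97M-V/def2-TZVP on geometries from B3LYP-D3(BJ)/def2-SVP in the gas phase and a barrier is counted from the complex of the two partners. With the saddle point and the minima on both sides kept as optimised at B3LYP-D3(BJ)/def2-SVP, the barrier in electronic energy with zero-point energy above the complex of the two partners in the gas phase comes to 16.8 kcal/mol at B3LYP-D3(BJ)/def2-SVP, 10.1 kcal/mol at PBE0-D3(BJ)/def2-TZVP, 20.7 kcal/mol at ωB97X-D/6-311+G(d,p), 19.4 kcal/mol at ωB97X-D/def2-SVP and 17.7 kcal/mol at ωB97M-V/def2-TZVP. Does a surrounding continuum alter the picture? At B3LYP-D3(BJ)/def2-SVP, in electronic energy, the SMD (solvation model based on density) continuum model of acetonitrile in place of the gas phase moves the barrier, counted from the complex of the two partners, by 0.2 kcal/mol: the two values count as about the same. Where does the step end? The two minima stand apart by a reaction energy of -24.4 kcal/mol in electronic energy with zero-point energy between the minima at the two ends of the path at ωB97M-V/def2-TZVP//B3LYP-D3(BJ)/def2-SVP in the gas phase.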